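In `Br[c:8]1o[cH:2][cH:5][cH:7]1` the five-membered ring holds one oxygen atom flanked by C8 and C2. C8 carries the bromine atom, while C2, C5 and C7 each carry a hydrogen atom. In `C/[CH:9]=[CH:6]\C#N` the double bond joins C9, which bears the methyl group, to C6, which bears the cyano group. The product `C[C@@H:9]1[C@:8]2(Br)O[C@@H:2]([CH:5]=[CH:7]2)[C@@H:6]1C#N` shows what has to happen. C8-C9 forms and C2-C6 forms. C8-C7 drops to a single bond, C5-C2 drops to a single bond and C9-C6 drops to a single bond, while C7-C5 rises to a double bond. The oxygen atom ends up as a bridge between C8 and C2. At the saddle point the reacting atoms form a ring of six atoms, and the approach is exo.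

How high is the barrier of this step, and from which starting point is it counted? One convention comes before any value: energies are given in electronic energy at ωB97M-V/def2-TZVP//B3LYP-D3(BJ)/def2-SVP in the gas phase, unless something else is named, and a barrier is counted from the separated molecules. For this saddle point the calculation gives a 22.5 kcal/mol barrier in electronic energy above the separated molecules at ωB97M-V/def2-TZVP//B3LYP-D3(BJ)/def2-SVP in the gas phase.

Is there a second starting point for the count, once the two molecules have met? The same saddle point then stands as a 28.0 kcal/mol barrier in electronic energy above the complex of the two partners at ωB97M-V/def2-TZVP//B3LYP-D3(BJ)/def2-SVP in the gas phase. How far apart do the two zeros lie at the level of the geometry itself? There, counted from the complex of the two partners the barrier in electronic energy at B3LYP-D3(BJ)/def2-SVP in the gas phase is 7.2 kcal/mol higher than counted from the separated molecules. One caution: in a basis of this size each partner borrows the other's basis functions once the two are close, which lowers the complex and the transition state by a few kcal/mol against the separated molecules (basis-set superposition).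

What do other levels give on the same geometries? Side by side, with the saddle point and the minima on both sides kept as optimised at B3LYP-D3(BJ)/def2-SVP, the barrier in electronic energy above the separated molecules in the gas phase comes to 19.4 kcal/mol at B3LYP-D3(BJ)/def2-SVP, 23.0 kcal/mol at B3LYP-D3(BJ)/def2-TZVP, 23.0 kcal/mol at M06-2X/def2-TZVP and 22.5 kcal/mol at ωB97M-V/def2-TZVP. Two of the shifts against the level of the geometry are computed directly. For one of them, set against B3LYP-D3(BJ)/def2-SVP, B3LYP-D3(BJ)/def2-TZVP//B3LYP-D3(BJ)/def2-SVP raises the barrier, counted from the separated molecules, by 3.7 kcal/mol, both in electronic energy in the gas phase. For the other, set against B3LYP-D3(BJ)/def2-SVP, M06-2X/def2-TZVP//B3LYP-D3(BJ)/def2-SVP raises the barrier, counted from the separated molecules, by 3.6 kcal/mol, both in electronic energy in the gas phase.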